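`CC(=O)[N-:6]/[N+:5](C)=[N:4]/C.CO[CH:8]=[CH2:2]>>CO[C@@H:8]1[N:4](C)[N:5](C)[N:6](C(C)=O)[CH2:2]1`

`CC(=O)[N-:6]/[N+:5](C)=[N:4]/C.C[CH:8]=[CH2:2]>>CC(=O)[N:6]1[N:5](C)[N:4](C)[C@H:8](C)[CH2:2]1`

Taken from left to right as drawn, the one reaction is a 1,3-dipolar cycloaddition of an azimine to an alkene and so is the other.

The single change between the two structures is the group on C8: a methoxy group in the methoxy member, a methyl group in the methyl member. The left-hand side of each reaction holds two molecules. One is the azimine, an open chain of three nitrogen atoms, N4, N5 and N6, in which N4 and N5 each carry a methyl group and N6 carries an acetyl group; N5 bears a formal positive charge and N6 a formal negative charge. The other is the alkene, in which C8 is doubly bonded to the methylene end C2. The right-hand side of each reaction holds one neutral molecule with a five-membered ring of N4, N5, N6, C2 and C8. Two bonds are new there: N4-C8 forms and N6-C2 forms. Two double bonds of the left-hand side are gone: N4-N5 drops to a single bond, and C8-C2 drops to a single bond. The formal charges on N5 and N6 are gone as well. On both sides the changed group stands directly on C8, an atom whose bonds change, joined through its oxygen atom in the methoxy member and through its carbon atom in the methyl member.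

Reactants and products keep the structures optimised at B3LYP-D3(BJ)/def2-SVP, where their harmonic frequencies are computed as well; lower means further towards the negative; at 1.0 kcal/mol or less apart, two reaction energies are too close to call; the level B3LYP-D3(BJ)/def2-SVP and the gas phase are common to the four reaction energies; one definition serves both members: right-hand side less left-hand side, taken between the separate, relaxed molecules of the two sides; the conditions behind a free energy are an ideal gas at 1 atm for each molecule, and 298.15 K; where two molecules become one, the free motion of two is traded for vibration in one, and the entropy so lost puts the reaction energy in free energy above the electronic one. The methoxy member's reaction energy in electronic energy amounts to -45.5 kcal/mol, the methyl member's to -44.9 kcal/mol: too close to call, the difference being 0.6 kcal/mol. The reaction energies in free energy are -27.7 kcal/mol (the methoxy member) and -25.7 kcal/mol (the methyl member): the methoxy member is lower in reaction energy by 2.0 kcal/mol. Run the methyl member's reaction forwards and the methoxy member's backwards, on paper: the energy of that exchange is the methyl member's reaction energy less the methoxy member's. Between electronic energy and free energy the shifts in reaction energy are +17.8 kcal/mol for the methoxy member, +19.2 kcal/mol for the methyl member; that takes the difference from +0.6 kcal/mol to +2.0 kcal/mol: a change of 1.4 kcal/mol. Within the class (289 counted pairs from 214 reactions), signs aside, the median is 19.2 kcal/mol for a reaction energy's shift and 0.6 kcal/mol for a difference's change, and 1.0 kcal/mol bounds the change in eight pairs out of ten; a lower member can be named in electronic energy in 224 pairs: in free energy the same member is lower in 208, the other in none, and the call is too close in 16; this pair was itself counted. Looking ahead to the next pair of this class, the difference in free energy can be put equal to the one in electronic energy, a rule that is off by 1.0 kcal/mol or less eight times out of ten; the lower member stays the lower in 208 of 224 pairs that can be ranked; single reaction energies are shifted at least twice as much, 19.2 kcal/mol against 0.6 kcal/mol in the median; the accuracy of the harmonic treatment is not what these counts test. Carried over unchanged, this pair's difference would be off by 1.4 kcal/mol, outside the 1.0 kcal/mol allowed; the call is too close in electronic energy; in free energy the lower reaction energy belongs to the methoxy member.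

How often such an estimate holds was counted on some computed cases of the class; for further cases it may hold less often.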